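In `CC[C:7]([CH:8]=[CH2:6])=[CH2:4].O=C1OC[CH:5]=[CH:1]1>>CC[C:7]1=[CH:8][CH2:6][C@@H:1]2C(=O)OC[C@@H:5]2[CH2:4]1`, no bond has to be broken outright, and two have to be made: C6-C1 and C4-C5. Four others change order: C8-C7, C6-C8, C7-C4 and C1-C5. As drawn, from left to right, this step is a Diels-Alder reaction.

One partner, `CC[C:7]([CH:8]=[CH2:6])=[CH2:4]`, is an open-chain diene whose four chain carbons run C4, C7, C8, C6. C7-C4 and C6-C8 are drawn as double bonds, and C8-C7 as the single bond between them. The two ends of the diene, C4 and C6, are methylene ends with two hydrogens each. C8 carries one hydrogen. C7 carries the ethyl group, the one substituent of the diene, and no hydrogen. The other partner, `O=C1OC[CH:5]=[CH:1]1`, is a lactone with a ring of five atoms: the carbonyl carbon, the ring oxygen, a methylene carbon, C5 and C1. Its carbon-carbon double bond is C1-C5. C1 is attached to the carbonyl carbon, C5 is attached to the methylene carbon that carries the ring oxygen, and each of these two alkene carbons bears one hydrogen. C6 bonds to C1, the carbon beside the carbonyl group, and C4, the end beside the ethyl-bearing C7, bonds to C5. C7-C4, C6-C8 and C1-C5 each drop to a single bond, and C8-C7 rises to a double bond. At the saddle point the reacting atoms form a ring of six atoms, and the transition state is endo. The product `CC[C:7]1=[CH:8][CH2:6][C@@H:1]2C(=O)OC[C@@H:5]2[CH2:4]1` holds a new cyclohexene ring fused to the lactone along C1-C5; in it C4 and C6 are methylene links, C7 still bears the ethyl group, and C1 and C5 are stereocentres with one hydrogen each.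

The geometries come from B3LYP-D3(BJ)/def2-SVP; the barriers, electronic energies in the gas phase, count from the separated molecules. This step's barrier reads 22.9 kcal/mol at B3LYP/def2-SVP and 12.5 kcal/mol at B3LYP-D3(BJ)/def2-SVP, a move by -10.4 kcal/mol. Over 3,831 steps of the class, computed alike, that change has a median of -10.5 kcal/mol; its middle eight tenths run from -12.3 kcal/mol to -9.0 kcal/mol: this step lies inside that span. A next step of this class computed alike: its barrier at B3LYP/def2-SVP plus the class's median, give or take 1.8 kcal/mol, is what to expect at B3LYP-D3(BJ)/def2-SVP: it held in eight of ten or more of these steps. For this step too the sum came within the allowance: 12.4 kcal/mol, 0.1 kcal/mol from its barrier at B3LYP-D3(BJ)/def2-SVP.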